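In `Fc1c(F)c(F)c(-c2c[c:11]([O:9][CH2:8][CH:4]=[CH2:3])[cH:2][cH:7][cH:1]2)c(F)c1F>>Fc1c(F)c(F)c(C2=C[C:11](=[O:9])[C@H:2]([CH2:3][CH:4]=[CH2:8])[CH:7]=[CH:1]2)c(F)c1F`, C2-C3 is the bond to be made and O9-C8 the bond to be broken. The oxygen O9 joins the benzene ring at C11 and carries the allyl chain through its methylene carbon C8; C4 is the inner alkene carbon and C3 the terminal methylene end. C2 is a ring carbon bearing hydrogen and one of the two ring neighbours of C11. The other neighbour is an unlabelled ring carbon, which lies between C11 and the carbon that carries the pentafluorophenyl group. From C2 the ring runs on through C7 and C1 to that same carbon, so the pentafluorophenyl group stands meta to the oxygen. Going from C2 through C11, O9, C8 and C4 to C3 gives a chain of six atoms, and the new bond C2-C3 joins its two ends. At the transition state these six atoms form a ring with the shape of a boat, and C7-C1, a bond that changes, lies outside it. As O9-C8 breaks, O9 becomes the carbonyl oxygen of the product. The allyl chain shifts its double bond and is attached through C3 in the product, with C8 as its terminal methylene end. C2 keeps its hydrogen, takes on the chain and becomes the one saturated ring carbon of the cyclohexadienone, a stereocentre as drawn. The ring of the product keeps a double bond between the unlabelled carbon and the carbon bearing the pentafluorophenyl group, and that group itself is the same on both sides of the arrow. Energies are electronic, at B3LYP-D3(BJ)/def2-SVP; the barrier is counted from the minimum at the reactant end of the path; each number in a solvent rests on single points at the gas-phase geometries and is set against the gas phase; 0.5 kcal/mol or less counts as about the same. For this step the calculation finds a barrier of 37.7 kcal/mol in the gas phase. The conductor-like model lowers the barrier by 2.2 kcal/mol in acetonitrile and lowers it by 1.2 kcal/mol in toluene. SMD lowers the barrier by 1.7 kcal/mol in acetonitrile and lowers it by 0.9 kcal/mol in toluene. The conductor-like model and SMD lie within 0.5 kcal/mol of each other in the barrier, for each solvent. The charges are IAO charges. The labelled atoms are the ring carbons C11, C2, C7 and C1, the oxygen O9 and the allyl carbons C8, C4 and C3, and at them C2-C3 forms, O9-C8 breaks, C11-O9 rises to a double bond, C8-C4 rises to a double bond, C7-C1 rises to a double bond, C2-C11 drops to a single bond, C4-C3 drops to a single bond and C2-C7 drops to a single bond. At the transition state the labelled atoms bear 0.21 e more charge, signs aside, than at the reactant end of the path. In every 100 steps computed alike whose labelled atoms bear over 0.10 e more charge, signs aside, at the transition state, acetonitrile in the conductor-like model lowers the barrier in 64, raises it in 15 and leaves it about the same in 21: this step belongs to the 64 with the lower barrier; in SMD acetonitrile lowers this step's barrier.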